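Let us put the two molecules on the board and read what sits where. One partner is carbon dioxide, `O=[C:6]=[O:1]`, with C6 in the middle and O1 as the oxygen that takes part. The other is `[H]/[N:5]=[C:3]1/[C:7](=C)[CH2:9]1`, a three-membered ring made of C3, C7 and C9. C3 carries an exocyclic imine whose nitrogen is N5, and N5 bears a hydrogen. C7 carries an exocyclic methylene group. C9 is the plain methylene corner of the ring. The product, `C=[c:7]1[o:1][c:6](=O)[nH:5][c:3]1=[CH2:9]`, is a five-membered ring running through O1, C6, N5, C3 and C7, with a carbonyl oxygen on C6 and an exocyclic methylene on each of the two ring carbons.

What has to happen, then? N5-C6 forms, C7-O1 forms, and C7-C9 breaks. C9 leaves the small ring and ends up as the exocyclic methylene on C3. At the transition state the reacting atoms form a ring of six atoms.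

Before we look at any number, here is what a forecaster who saw only the structures made of it. The forecaster reasoned that the small ring's C7-C9 bond should be weak and ready to open into a conjugated fragment. It reasoned that this opening would create the reactive ends, so the cleavage should come before the closing of C7-O1. The two new bonds were expected to form afterwards in a second phase, which would give the path two stages. The forecaster judged carbon dioxide a poor partner and the opening costly by itself, so the barrier should be high, though conjugation in the opened fragment and the closing of the new ring should keep it in check. With an energy-releasing step and ring opening shaping the saddle, the forecaster expected a central transition state.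

Now we walk the path. Two conventions before we start: energies are given in electronic energy at B3LYP-D3(BJ)/def2-SVP in the gas phase, unless something else is named, and a barrier is counted from the complex of the two partners, and bond orders are Wiberg bond orders in the IAO basis.

We begin at the reactant end and ask where nitrogen stands relative to C6, and how the small ring looks: at 2% of the stretch of the path in which the bonds change the electronic energy at B3LYP-D3(BJ)/def2-SVP in the gas phase is 7.7 kcal/mol above the complex of the two partners, with N5-C6 at 2.08 Å (bond order 0.20), C7-O1 at 2.94 Å (0.00), C7-C9 at 1.51 Å (0.96).

The next place to stop is the top, with the same three bonds in view: at 52% of that stretch the energy is 39.4 kcal/mol, with N5-C6 at 1.64 Å (bond order 0.65), C7-O1 at 2.42 Å (0.10), C7-C9 at 2.00 Å (0.50). The forecast that N5-C6 would form after the C7-C9 cleavage does not hold: by these bond orders, N5-C6 is ahead of the cleavage.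

The height of the climb comes out as a 39.4 kcal/mol barrier in electronic energy above the complex of the two partners at B3LYP-D3(BJ)/def2-SVP in the gas phase. A second functional on the same geometry gives a 41.3 kcal/mol barrier in electronic energy above the complex of the two partners at ωB97M-V/def2-TZVP//B3LYP-D3(BJ)/def2-SVP in the gas phase. On the height, the blind forecast of 30.0 kcal/mol for the barrier in electronic energy above the complex of the two partners at B3LYP-D3(BJ)/def2-SVP in the gas phase came out 9.4 kcal/mol too low.

What about the sequence of ring opening and oxygen closure? The blind forecast that C7-C9 would change before C7-O1 along the path holds: along the path C7-C9 changes before C7-O1.

As to where the saddle sits, the forecast that the transition state would be central does not hold: judged by how far the bond changes have come, the transition state is early.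

That leaves the form of the path as a whole, and here the forecast that the path would run in two stages does not hold: the path runs in one stage.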